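`C[C:2](C)=[C:9]=O.C[C:3]#[C:8]C#N`

Two methyl groups sit on C2, and an oxygen sits on its neighbour C9; a methyl group sits on C3, and a cyano group sits on C8: `C[C:2](C)=[C:9]=O.C[C:3]#[C:8]C#N>>C[C:2]1(C)[C:9](=O)[C:3](C)=[C:8]1C#N`. As drawn, from left to right, this step is a [2+2] cycloaddition of a ketene with an alkyne to a cyclobutenone.

What is each molecule? In the ketene, C2 is double-bonded to C9, and C9 is also double-bonded to the oxygen, so C9 carries two double bonds and no other group. In the alkyne, a triple bond joins C3 to C8, and the cyano group next to C8 holds a triple bond of its own, between carbon and nitrogen.

Which bonds change? C2-C8 forms, a new bond from the ketene's terminal carbon to the alkyne carbon that bears the nitrile. C9-C3 forms as well, a new bond from the central ketene carbon to the alkyne carbon that bears the methyl group. C2-C9 drops to a single bond. C3-C8 is a triple bond in the alkyne and a double bond in the product.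

Which atoms make up the ring of the product? It runs through C2, C9, C3 and C8, in that order.

A barrier is counted from the separated molecules; the barriers told here are electronic energies, all at B3LYP-D3(BJ)/def2-SVP; a solvent model enters by single points alone, on the geometries optimised in the gas phase. In the gas phase this step's barrier is 21.3 kcal/mol; in a conductor-like polarizable continuum model of acetonitrile it is 21.7 kcal/mol; the shift with the change of medium is +0.4 kcal/mol. With 80 steps of this class counted, eight of ten shifts lie from -3.2 kcal/mol to -0.4 kcal/mol, around a median of -1.7 kcal/mol; this step belongs to those counted and lies above that span. When a further step of the class is taken up, take 1.7 kcal/mol off the value in the gas phase, and the result estimates that step's barrier in the conductor-like model of acetonitrile; that estimate has a margin of 1.5 kcal/mol, the span's greatest distance from the median; the margin is as wide as the shift scatters in the class and says nothing of a model's accuracy; more than half of the median shift is margin here (1.5 kcal/mol of 1.7 kcal/mol): the direction carries to a further step, the size much less so. With this step's own numbers the rule reads 21.3 kcal/mol less 1.7 kcal/mol, or 19.6 kcal/mol; the calculation in the conductor-like model of acetonitrile gives 21.7 kcal/mol, and that leaves 2.1 kcal/mol, outside the margin; the barrier in the gas phase, left as it is, lies 0.4 kcal/mol from the value computed in the conductor-like model of acetonitrile: nearer than the rule's estimate. This step's gas-phase barrier is better taken from ωB97M-V/def2-TZVP, which on the same geometries gives 30.0 kcal/mol.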